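Question: what does the step `C[Si-:7](C)[S@H+:6]C1(C2CC2)CC1>>C[SiH:7](C)[S:6]C1(C2CC2)CC1` change, and what margin belongs to a further step of its class?

On the left, in `C[Si-:7](C)[S@H+:6]C1(C2CC2)CC1`, Si7 carries two methyl groups and a formal negative charge, and S6 carries H6 and a formal positive charge. Si7 and S6 are bonded to each other, and the third bond at S6 goes to a carbon of the organic group. That group consists of two cyclopropane rings, joined by a single bond between one carbon of each, and each ring has three atoms. As drawn, from left to right, this step is a shift of a hydrogen from sulfur to silicon in the Lewis adduct of a silylene with a single thiol molecule, the second half of the insertion into the S-H bond, computed in the gas phase.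

On the right stands `C[SiH:7](C)[S:6]C1(C2CC2)CC1`, a neutral silyl sulfide with no formal charge on any atom. One bond forms and one breaks in this step. Si7-H6 is the new bond and S6-H6 is lost: H6 passes from S6 to Si7. In the product, Si7 has four bonds, to the two methyl carbons, to S6 and to the former H6. S6 has two bonds, to Si7 and to the ring carbon that also bears the second ring.

By reaction energy is meant the difference between the reactant and the product, each at its lowest located minimum; the comparison is of electronic energies in the gas phase; both levels are run on one set of geometries, from B3LYP-D3(BJ)/def2-SVP. This step's reaction energy is -52.6 kcal/mol at B3LYP-D3(BJ)/def2-SVP and -54.7 kcal/mol at ωB97M-V/def2-TZVP: the reaction energy shifts by -2.1 kcal/mol. For this class (141 counted steps), the median shift is -1.7 kcal/mol, with eight of ten between -2.5 kcal/mol and -0.9 kcal/mol; this step, one of those counted, lies inside that span. On a further step of the class, its reaction energy at B3LYP-D3(BJ)/def2-SVP less 1.7 kcal/mol stands for the one at ωB97M-V/def2-TZVP, allowing 0.8 kcal/mol (how far that span reaches from its median); it is the shift's spread that the margin measures: how near either level comes to the true value is another matter. This step by the rule: -52.6 kcal/mol less 1.7 kcal/mol comes to -54.3 kcal/mol; the value computed at ωB97M-V/def2-TZVP is -54.7 kcal/mol; the two values lie 0.4 kcal/mol apart, inside the margin; if the 1.7 kcal/mol is left out, the gap comes to 2.1 kcal/mol.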